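`O=[C:2]([N:4]=[N+:8]=[N-:5])[c:7]1ccccc1Cl`

I begin with what is drawn. C2 is a carbonyl carbon. It carries the oxygen, the azide chain through N4, and the ring carbon C7. The ring has six carbons. A chlorine sits on the ring carbon next to C7. The chain runs on from N4 through N8 to N5.

Now I commit to the bonds. C7-C2 breaks. N4-N8 breaks. C7-N4 forms. C2-N4 rises to a double bond. N8 and N5 end up as `N#N`, and the rest becomes `O=C=Nc1ccccc1Cl`.

What did the structures suggest before any calculation? The forecaster reasoned that the migration of the ring and the loss of dinitrogen would run synchronously, with no free nitrene. The forecaster expected the chlorine to withdraw density slightly and to twist the carbonyl out of conjugation with the ring. The forecaster concluded that the barrier would stay close to that of the same azide without chlorine. The forecaster expected the products to lie below the reactant, since the dinitrogen triple bond and the cumulated isocyanate should outweigh the weak azide linkage and the carbon-carbon bond.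

Time for numbers. Energies are given in electronic energy at ωB97M-V/def2-TZVP//B3LYP-D3(BJ)/def2-SVP in the gas phase, unless something else is named, and a barrier is counted from the reactant at its lowest located minimum.

How high is the climb? The calculation gives a barrier of 27.0 kcal/mol in electronic energy above the reactant at its lowest located minimum at ωB97M-V/def2-TZVP//B3LYP-D3(BJ)/def2-SVP in the gas phase. The blind forecast of 28.0 kcal/mol for the barrier in electronic energy above the reactant at its lowest located minimum at ωB97M-V/def2-TZVP//B3LYP-D3(BJ)/def2-SVP in the gas phase lies 1.0 kcal/mol over the calculated value and counts as a hit.

Next I take the whole reaction. Its balance is a reaction energy in electronic energy between the separate, relaxed molecules of the two sides at ωB97M-V/def2-TZVP//B3LYP-D3(BJ)/def2-SVP in the gas phase that comes to -59.1 kcal/mol. The blind forecast of -45.0 kcal/mol for the reaction energy in electronic energy between the separate, relaxed molecules of the two sides at ωB97M-V/def2-TZVP//B3LYP-D3(BJ)/def2-SVP in the gas phase lies 14.1 kcal/mol over the calculated value.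

Now I ask where the count begins. There is a second starting point. From it I have a barrier of 26.4 kcal/mol in electronic energy above the minimum at the reactant end of the path at ωB97M-V/def2-TZVP//B3LYP-D3(BJ)/def2-SVP in the gas phase.

On to the level. I keep the geometries and change only the method. With the saddle point and the minima on both sides kept as optimised at B3LYP-D3(BJ)/def2-SVP, the barrier in electronic energy above the reactant at its lowest located minimum in the gas phase comes to 36.3 kcal/mol at B3LYP-D3(BJ)/def2-SVP, 31.3 kcal/mol at B3LYP-D3(BJ)/6-31G(d), 41.3 kcal/mol at PBE0-D3(BJ)/def2-SVP and 27.0 kcal/mol at ωB97M-V/def2-TZVP.

I line up two of these against the geometry's own level. Set against B3LYP-D3(BJ)/def2-SVP, B3LYP-D3(BJ)/6-31G(d)//B3LYP-D3(BJ)/def2-SVP lowers the barrier, counted from the reactant at its lowest located minimum, by 5.0 kcal/mol, both in electronic energy in the gas phase. In the same way, set against B3LYP-D3(BJ)/def2-SVP, PBE0-D3(BJ)/def2-SVP//B3LYP-D3(BJ)/def2-SVP raises the barrier, counted from the reactant at its lowest located minimum, by 4.9 kcal/mol, both in electronic energy in the gas phase.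

Last comes the medium. Four continuum models remain, two for each of two solvents. Going from the gas phase to a conductor-like polarizable continuum model of acetonitrile at B3LYP-D3(BJ)/def2-SVP, in electronic energy, lowers the barrier, counted from the reactant at its lowest located minimum, by 1.9 kcal/mol. Going from the gas phase to the SMD (solvation model based on density) continuum model of acetonitrile at B3LYP-D3(BJ)/def2-SVP, in electronic energy, lowers the barrier, counted from the reactant at its lowest located minimum, by 1.5 kcal/mol. I turn to the second solvent. Going from the gas phase to a conductor-like polarizable continuum model of toluene at B3LYP-D3(BJ)/def2-SVP, in electronic energy, lowers the barrier, counted from the reactant at its lowest located minimum, by 1.1 kcal/mol. Finally, going from the gas phase to the SMD (solvation model based on density) continuum model of toluene at B3LYP-D3(BJ)/def2-SVP, in electronic energy, moves the barrier, counted from the reactant at its lowest located minimum, by 0.6 kcal/mol, which counts as about the same.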